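Bonds change between a methoxytetralone and an iridium hydride complex in this step: `COc1ccc2c(c1)CC[C@H](Cc1ccncc1)[C:7]2=[O:1].[IrH+:5]<-1<-2<-3<-4<-5(<-[c]6([c]1(C)[c]2([c-]4([c]63C)C)C)C)[N:6](CC[NH2:4]5)S(C)(=O)=O>>COc1ccc2c(c1)CC[C@H](Cc1ccncc1)[C@@H:7]2[OH:1].[Ir+:5]1<-2<-3<-4<-5(<-[c-]6([c]2([c]5([c]4(C)[c]63C)C)C)C)[N:6](CC[NH:4]1)S(=O)(=O)C`. As the drawing has it, C7-H5 and O1-H4 form, and Ir5-H5 and N4-H4 break. What happens here is a transfer of two hydrogens, one from iridium and one from nitrogen, to a carbonyl group. The ketone partner has C7 bonded to O1 in a six-membered ring fused to a benzene ring; the benzene ring carries a methoxy group, and the ring carbon bonded to C7 carries a pyridylmethyl branch. The ligands of Ir5 at the start include pentamethylcyclopentadienyl and a mesylated ethylenediamine. Ir5 also carries H5 directly, N4 carries H4, and N4 and N6 close a five-membered ring with the metal. The charges drawn on the metal and on its ring cancel, and the complex is neutral. Behind coordinates and energies stands OrbMol v2, a neural network potential. At the start and at the end the two molecules lie together as a single complex.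

The forecaster had the drawing, the kind of step, the method and a note on the starting form, and no number. The forecaster reasoned that the electron-rich ring made H5 on Ir5 strongly donating, while the mesyl group on N6 withdrew electrons and left H4 on N4 fairly acidic. This pair was taken to deliver both hydrogens from outside the coordination sphere, with the ketone held off the metal. The start was judged a hydrogen-bonded encounter complex, a stabilised minimum from which the barrier would count. The ketone was read as a poor acceptor, its C7 conjugated with an aryl ring bearing a methoxy donor and its neighbouring ring carbon carrying a bulky pyridylmethyl branch, while the strong hydride and gas-phase electrostatics were thought to hold the barrier moderate. The reaction was seen as slightly uphill, the lost carbonyl conjugation and an electron-poor metal being offset in good part by the strong new bonds and by a hydrogen bond between the product alcohol and the amido nitrogen. The forecaster judged that a mildly endothermic step suggested a somewhat late saddle point, with hydride transfer leading and proton transfer lagging.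

OrbMol v2 approximates ωB97M-V/def2-TZVPD, and a small network trained at that level on similar steps corrected its electronic energies. Electronic energies include no zero-point energy, while a hydrogen moves in this step. Barriers are counted from the first minimum, in gas-phase electronic energy. The step carries a 23.6 kcal/mol barrier. One arrangement and conformer of the partners was followed, and a lower one may exist. On the barrier the forecaster gave 12.0 kcal/mol, which is 11.6 kcal/mol too low. The end lies 10.1 kcal/mol above the start, leaving a barrier that comes to 13.5 kcal/mol for the way back. On the end minus the start the forecaster said 4.0 kcal/mol, which is 6.1 kcal/mol too low.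

The geometry comes next, beginning with the two moving hydrogens. The hydride still bridges metal and carbon at the transition state, nearer to carbon, while the proton is on the move. C7-H5 is 1.23 Å at the top of the barrier and 1.10 Å in the final form. The forecast of 1.52 Å for C7-H5 at the transition state ended up 0.29 Å too long. Ir5-H5 passes from 1.58 Å in the starting form to 1.91 Å at the top of the barrier. On Ir5-H5 at the transition state the forecaster offered 1.74 Å, which is 0.17 Å too short. At the top of the barrier the angle Ir5-H5-C7 comes to 155°. N4-H4 is 1.02 Å in the starting form and 1.18 Å at the top of the barrier. O1-H4 is 0.98 Å in the final form. The saddle-point length of O1-H4 is left out, as the method fixes it less well. The carbonyl group and the chelate ring follow the same path through the step. O1-C7 moves from 1.22 Å in the starting form to 1.33 Å at the top of the barrier and to 1.42 Å in the final form. Ir5-N4 runs from 2.15 Å through 2.10 Å at the top of the barrier to 2.00 Å. In the starting form Ir5-N6 is 2.14 Å, at the top of the barrier 2.09 Å, in the final form 2.01 Å. Only this step of the cycle was computed.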